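`F/[CH:1]=[CH:4]/COC/[CH:2]=[CH:3]/[CH:6]=[CH:9]/Cl`

You start with the ends of the chain. Fluorine sits on C1 and chlorine on C9. C1 is double-bonded to C4, and a tether of two methylene groups around an ether oxygen runs from C4 to C2. From C2 the chain goes on through a double bond to C3, then to C6, then through a second double bond to C9. Here is the step as drawn: `F/[CH:1]=[CH:4]/COC/[CH:2]=[CH:3]/[CH:6]=[CH:9]/Cl>>F[C@H:1]1[C@@H:4]2COC[C@H:2]2[CH:3]=[CH:6][C@H:9]1Cl`. The step drawn here, read from left to right, is an intramolecular Diels-Alder reaction. Two bonds form, C2-C4 and C9-C1. C3-C6 rises to a double bond, while C2-C3, C6-C9 and C4-C1 drop to single bonds. What do you get? The drawn product has a six-membered ring of carbons fused to a five-membered ring that holds the oxygen, with fluorine and chlorine on neighbouring saturated carbons.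

What would you forecast from the structures alone? The forecaster reasoned that halogens alone would give the two partners no help, and that the step would cost roughly what an unactivated hydrocarbon case would cost, with a penalty for the trans ring fusion on top. The forecaster reasoned that the tether would bring C2 and C4 together first, and that the halogen-bearing ends C9 and C1 would close later. The forecaster concluded that the path would run in one stage with no intermediate, and that its transition state would stand at a central point.

Now you walk the path itself. For everything that follows, unless something else is named, an energy here is an electronic energy at B3LYP-D3(BJ)/def2-SVP in the gas phase and a barrier is counted from the minimum at the reactant end of the path. One more convention: the bond orders are of Wiberg's kind, in the IAO basis. Keep your eye on C2-C4 and C9-C1. In the calculation, 24% of the way along the stretch of the path in which the bonds change, the electronic energy at B3LYP-D3(BJ)/def2-SVP in the gas phase lies 18.8 kcal/mol above the minimum at the reactant end of the path; C2-C4 measures 2.38 Å (bond order 0.14), C9-C1 measures 2.55 Å (0.11).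

How high is the pass? The calculation gives a barrier of 27.9 kcal/mol in electronic energy above the minimum at the reactant end of the path at ωB97M-V/def2-TZVP//B3LYP-D3(BJ)/def2-SVP in the gas phase. Next to it stands a barrier of 23.1 kcal/mol in electronic energy above the minimum at the reactant end of the path at B3LYP-D3(BJ)/def2-SVP in the gas phase. The blind forecast of 26.0 kcal/mol for the barrier in electronic energy above the minimum at the reactant end of the path at B3LYP-D3(BJ)/def2-SVP in the gas phase proved 2.9 kcal/mol too high.

Where does the transition state lie? 45% of the stretch of the path in which the bonds change lies before the transition state. As for the character of that point, the blind forecast that the transition state would be central does not hold: at the transition state the two forming bonds stand, on average, at 35% of their change in bond order; under 40% counts as early and over 60% as late, so it is early; the per cent of the stretch measures something else, the place on the way.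

Do C2-C4 and C9-C1 change together or one after the other? At the transition state, C2-C4 and C9-C1 are about equally far along. C2-C4 is half changed at 53% of the stretch of the path in which the bonds change, and C9-C1 is half changed at 56% of that stretch. On the sequence of these two bonds, the blind forecast that C2-C4 would change before C9-C1 along the path stays open: the calculation does not settle it.

And the overall course? The forecast that the path would run in one stage holds: along the path the bonds change in one stage.

Look once more at C2-C4 and C9-C1, now on the far side of the pass. 99% of the way along the stretch of the path in which the bonds change, the electronic energy at B3LYP-D3(BJ)/def2-SVP in the gas phase lies 18.9 kcal/mol below the minimum at the reactant end of the path; C2-C4 measures 1.62 Å (bond order 0.92), C9-C1 measures 1.72 Å (0.90). At 99% of that stretch the path is not yet at its end: the energy there lies 10.5 kcal/mol above the minimum at the product end of the path. For the whole step the calculation gives a reaction energy that comes to -29.4 kcal/mol in electronic energy between the minima at the two ends of the path at B3LYP-D3(BJ)/def2-SVP in the gas phase.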